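The forecaster could see the drawn structures, the list of bonds that change, and what was being asked. It could see no energy, no distance and no picture of the saddle point. Everything it said had to come out of the drawings.

The drawings are quickly read. The starting material `N[C:2]1=[CH:5]C[C:8](=O)[NH:4]N1` is a six-membered ring. C2 carries an amino group outside the ring and is drawn with a double bond to C5. A methylene group links C5 to the carbonyl carbon C8, and C8 is bonded to N4, which is bonded in turn to the second ring nitrogen, the one attached to C2. The product `N[C:2]1([CH:5]2C[C:8]2=O)N[NH:4]1` has two three-membered rings joined through the C2-C5 link. In one of them C5, the methylene carbon and C8 make a ring that still carries the carbonyl oxygen. In the other C2, N4 and the second nitrogen make a ring, and C2 keeps its amino group. To get there, C8-C5 forms, N4-C2 forms and N4-C8 breaks, while C2-C5 drops to a single bond. The four reacting atoms C2, C5, C8 and N4 make up a ring of four at the transition state.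

From this the forecaster reasoned that the starting ring enjoys conjugation between N4 and the carbonyl group at C8, and that the amino group conjugates with the double bond at C2. It expected both benefits to be gone in the product, with two small rings taking the place of a comfortable one. The forecaster concluded that the product should lie very high above the starting material. It argued that the barrier would have to exceed that gap, since three bonds would have to change with poor alignment of the orbitals. The forecaster pictured N4 swinging toward C2 while C8 closes onto C5, a motion that it thought the six-membered ring would resist. With so costly a product, the forecaster expected a late transition state. It reasoned that C8-C5 should already be quite short there. It also thought that N4-C8 should be well stretched, since the carbonyl carbon would have to let go of its nitrogen partner before it could commit to the small ring.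

Now the geometry of the saddle point. For the new carbon-carbon bond the calculation gives C8-C5 at 1.57 Å at the transition state, against C8-C5 at 1.48 Å at the product end of the path. On this distance, the blind forecast of 1.85 Å for C8-C5 at the transition state is 0.28 Å longer than the calculated value. The bond that has to go starts with N4-C8 at 1.38 Å at the reactant end of the path, and at the top the calculation places N4-C8 at 2.15 Å at the transition state. On this distance, the forecast of 1.95 Å for N4-C8 is 0.20 Å shorter than the calculated value. The new bond at nitrogen appears as N4-C2 at 1.94 Å. The vibration that carries the molecule over the top has a single imaginary frequency of 491i cm-1, and of the stretching of the three forming and breaking bonds in the imaginary mode, N4-C2 makes up 56%.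

How far has each bond come? A word on the bookkeeping: the charges are IAO charges and the bond orders are of Wiberg's kind, in the IAO basis, at B3LYP-D3(BJ)/def2-SVP. By that count, C8-C5 stands at 81% of its change in bond order at the transition state, and N4-C8 stands at 75% of its change in bond order. For the ring closure at nitrogen, N4-C2 stands at 41% of its change in bond order. Across the set, on average the three forming and breaking bonds stand at 66% of their change in bond order. On the place of the saddle point along the path, the blind forecast that the transition state would be late holds: the transition state is late.

That leaves the energies, and their convention comes before them: what follows is electronic energy at M06-2X/def2-TZVP on geometries from B3LYP-D3(BJ)/def2-SVP in the gas phase wherever nothing else is named, with each barrier counted from the minimum at the reactant end of the path. For the step as a whole the calculation gives a reaction energy in electronic energy between the minima at the two ends of the path at M06-2X/def2-TZVP//B3LYP-D3(BJ)/def2-SVP in the gas phase that comes to 56.8 kcal/mol. For the climb to the saddle point it gives a barrier of 90.6 kcal/mol in electronic energy above the minimum at the reactant end of the path at M06-2X/def2-TZVP//B3LYP-D3(BJ)/def2-SVP in the gas phase. On the height of that climb, the blind forecast of 82.0 kcal/mol for the barrier in electronic energy above the minimum at the reactant end of the path at M06-2X/def2-TZVP//B3LYP-D3(BJ)/def2-SVP in the gas phase lies 8.6 kcal/mol under the calculated value.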